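In `C[C@@H:3]1[O:1][C:4](=O)[CH2:8][CH:2]=[C:9]1c1cccc(C#N)c1` a methyl group sits on C3, which is joined to the ring oxygen O1, and an aryl ring carrying a cyano group sits on the neighbouring C9. C4 is the carbonyl carbon of the lactone, flanked by O1 and the methylene carbon C8, and C8 is joined to C2, which holds the double bond to C9.

As drawn, from left to right, this step is a retro-hetero-Diels-Alder loss of carbon dioxide from a 3,6-dihydro-2-pyranone to a diene.

Drawn in full, the step is `C[C@@H:3]1[O:1][C:4](=O)[CH2:8][CH:2]=[C:9]1c1cccc(C#N)c1>>C/[CH:3]=[C:9](/c1cccc(C#N)c1)[CH:2]=[CH2:8].O=[C:4]=[O:1]`. Two bonds break, C3-O1 and C8-C4. C2-C9 drops to a single bond, C9-C3 and C8-C2 each rise to a double bond, and O1-C4 gains double-bond character.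

The forecaster reasoned that the step would unmask no arene to drive it. The forecaster expected the methyl group on C3 to ease the break of the carbon-oxygen bond. The forecaster judged that the cyano group would lie too far from the reacting centres to change the barrier much. The forecaster expected the very stable second pi bond of carbon dioxide and the conjugation of the diene with the arene to carry the electronic energy downhill.

For what follows, energies are given in electronic energy at ωB97M-V/def2-TZVP//B3LYP-D3(BJ)/def2-SVP in the gas phase, unless something else is named, and a barrier is counted from the reactant at its lowest located minimum. The saddle point stands at a barrier in electronic energy above the reactant at its lowest located minimum at ωB97M-V/def2-TZVP//B3LYP-D3(BJ)/def2-SVP in the gas phase that comes to 50.4 kcal/mol. The blind forecast of 36.0 kcal/mol for the barrier in electronic energy above the reactant at its lowest located minimum at ωB97M-V/def2-TZVP//B3LYP-D3(BJ)/def2-SVP in the gas phase came out 14.4 kcal/mol too low.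

The other kinds of energy take the same saddle point in turn. With the zero-point term included, the calculation has a barrier in electronic energy with zero-point energy above the reactant at its lowest located minimum at ωB97M-V/def2-TZVP//B3LYP-D3(BJ)/def2-SVP in the gas phase that comes to 47.7 kcal/mol. The enthalpy of activation is the difference in enthalpy between the saddle point and the reactant, which takes in the zero-point energy and the thermal energy of vibration, rotation and translation. Here the calculation arrives at a barrier in enthalpy above the reactant at its lowest located minimum at ωB97M-V/def2-TZVP//B3LYP-D3(BJ)/def2-SVP in the gas phase that comes to 48.0 kcal/mol. The free energy comes next, with a barrier in free energy (harmonic, 1 atm) above the reactant at its lowest located minimum at ωB97M-V/def2-TZVP//B3LYP-D3(BJ)/def2-SVP in the gas phase that comes to 47.7 kcal/mol. Going from electronic energy to free energy (harmonic, 1 atm) at B3LYP-D3(BJ)/def2-SVP in the gas phase lowers the barrier, counted from the reactant at its lowest located minimum, by 2.7 kcal/mol. Treating the low modes after Grimme yields a barrier in free energy (low modes after Grimme, 1 atm) above the reactant at its lowest located minimum at ωB97M-V/def2-TZVP//B3LYP-D3(BJ)/def2-SVP in the gas phase that comes to 47.5 kcal/mol. A change of standard state gives a barrier in free energy (harmonic, 1 M) above the reactant at its lowest located minimum at ωB97M-V/def2-TZVP//B3LYP-D3(BJ)/def2-SVP in the gas phase that comes to 47.7 kcal/mol. Both treatments at once give a barrier in free energy (low modes after Grimme, 1 M) above the reactant at its lowest located minimum at ωB97M-V/def2-TZVP//B3LYP-D3(BJ)/def2-SVP in the gas phase that comes to 47.5 kcal/mol.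

The count also has a second starting point. From the end of the path itself, the calculation reaches a barrier in electronic energy above the minimum at the reactant end of the path at ωB97M-V/def2-TZVP//B3LYP-D3(BJ)/def2-SVP in the gas phase that comes to 50.4 kcal/mol.

The step leads to the diene and carbon dioxide. The path closes with a 2.8 kcal/mol reaction energy in electronic energy between the minima at the two ends of the path at ωB97M-V/def2-TZVP//B3LYP-D3(BJ)/def2-SVP in the gas phase. It also carries a 2.1 kcal/mol reaction energy in electronic energy between the minima at the two ends of the path at B3LYP-D3(BJ)/def2-SVP in the gas phase. Separation yields a 4.4 kcal/mol reaction energy in electronic energy between the separate, relaxed molecules of the two sides at ωB97M-V/def2-TZVP//B3LYP-D3(BJ)/def2-SVP in the gas phase. For the separated molecules, the blind forecast of -7.0 kcal/mol for the reaction energy in electronic energy between the separate, relaxed molecules of the two sides at ωB97M-V/def2-TZVP//B3LYP-D3(BJ)/def2-SVP in the gas phase came out 11.4 kcal/mol too low.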